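`CO[C:6](C)=[C:3]=O.C1CC([CH:1]=[O:2])C1>>CO[C@@:6]1(C)[C:3](=O)[O:2][C@@H:1]1C1CCC1`

`CO[C:6](C)=[C:3]=O.Fc1cc(F)cc([CH:1]=[O:2])c1>>CO[C@:6]1(C)[C:3](=O)[O:2][C@H:1]1c1cc(F)cc(F)c1`

The pair shown is made of two reactions of a single class: each time, from left to right as drawn, a [2+2] cycloaddition of a ketene with a carbonyl compound to a beta-lactone.

The cyclobutyl member and the 3,5-difluorophenyl member start from the same ketene, `CO[C:6](C)=[C:3]=O`. Its C6 bears a methoxy group and a methyl group and is double-bonded to C3, which is in turn double-bonded to the ketene oxygen. On the left-hand side this ketene stands beside an aldehyde as a separate molecule: `[O:2]=[CH:1]C1CCC1` in the cyclobutyl member, `[O:2]=[CH:1]c1cc(F)cc(F)c1` in the 3,5-difluorophenyl member. In each aldehyde, C1 is the carbonyl carbon and O2 its oxygen. The right-hand side holds one molecule, a beta-lactone: `CO[C@@:6]1(C)[C:3](=O)[O:2][C@@H:1]1C1CCC1` for the cyclobutyl member, `CO[C@:6]1(C)[C:3](=O)[O:2][C@H:1]1c1cc(F)cc(F)c1` for the 3,5-difluorophenyl member. Two new bonds stand there, C6-C1 and C3-O2, and they close a four-membered ring of C1, O2, C3 and C6. C6-C3 drops to a single bond, and C1-O2 drops to a single bond. C1 and C6 are drawn as stereocentres in the product. The one group that is changed is the group on C1: a cyclobutyl ring in one member, a 3,5-difluorophenyl ring in the other. On both sides of each reaction it sits directly on C1, an atom whose bonds change. The two fluorine atoms stand on ring carbons that are not bonded to C1.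

Two reaction energies within 1.0 kcal/mol of each other are too close to call; otherwise the more negative one is named as the lower; right-hand side less left-hand side, taken between the separate, relaxed molecules of the two sides: that is either member's reaction energy; the four numbers rest on the structures optimised at B3LYP-D3(BJ)/def2-SVP; neither the kind of energy nor the medium changes: each number is an electronic reaction energy in the gas phase.

For the reaction energy at B3LYP/def2-SVP the calculation returns -36.0 kcal/mol for the cyclobutyl member and -32.4 kcal/mol for the 3,5-difluorophenyl member; the two differ by 3.6 kcal/mol, with the cyclobutyl member the lower.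

At B3LYP-D3(BJ)/def2-SVP the cyclobutyl member shows a reaction energy of -43.0 kcal/mol, the 3,5-difluorophenyl member one of -39.8 kcal/mol; the difference comes to 3.2 kcal/mol, and the lower value belongs to the cyclobutyl member.

On paper, the 3,5-difluorophenyl member's reaction forwards and the cyclobutyl member's backwards add up to an exchange, whose energy is the 3,5-difluorophenyl member's reaction energy less the cyclobutyl member's.

On going from B3LYP/def2-SVP to B3LYP-D3(BJ)/def2-SVP the reaction energy of the cyclobutyl member shifts by -7.0 kcal/mol, the one of the 3,5-difluorophenyl member by -7.4 kcal/mol: the difference goes from +3.6 kcal/mol to +3.2 kcal/mol, a change of 0.4 kcal/mol.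

The count for this class covers 461 pairs built from 357 reactions: by size, reaction energies shift by 5.4 kcal/mol in the median and differences change by 0.9 kcal/mol; eight in ten differences change by no more than 1.5 kcal/mol; a lower member can be named at B3LYP/def2-SVP in 396 pairs: at B3LYP-D3(BJ)/def2-SVP the same member is lower in 379, the other in none, and the call is too close in 17; this pair is one of the pairs counted for the class.

Looking ahead to the next pair of this class, the difference at B3LYP/def2-SVP serves as the estimate at B3LYP-D3(BJ)/def2-SVP, to within 1.5 kcal/mol eight times out of ten; in 379 of the 396 ranked pairs the lower member stays the same; for a single reaction energy the median shift is 5.4 kcal/mol: at least twice a difference's 0.9 kcal/mol; whether either level is right in itself, these counts do not say.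

For this pair the rule is off by 0.4 kcal/mol, a miss within the 1.5 kcal/mol that covers eight pairs in ten; and the cyclobutyl member keeps the lower reaction energy from B3LYP/def2-SVP to B3LYP-D3(BJ)/def2-SVP.

How often such an estimate holds was counted on some computed cases of the class; for further cases it may hold less often.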